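`O=[C:8]=[CH:6]Br.C1COC(C[CH:5]=[O:7])O1>>O=[C:8]1[C@@H:6](Br)[C@@H:5](CC2OCCO2)[O:7]1`

`O=[C:8]=[CH:6]F.C1COC(C[CH:5]=[O:7])O1>>O=[C:8]1[C@@H:6](F)[C@@H:5](CC2OCCO2)[O:7]1`

Taken from left to right as drawn, the one reaction is a [2+2] cycloaddition of a ketene with a carbonyl compound to a beta-lactone and so is the other.

Same aldehyde on the left-hand side in the bromo member and the fluoro member, same bonds changing. That aldehyde has carbonyl carbon C5 and carbonyl oxygen O7, with a methylene on C5 leading to a five-membered ring that holds two oxygens. Its partner on the left is a ketene: C6 is the terminal carbon, doubly bonded to C8, and C8 carries the ketene oxygen. The right-hand side of each member is one molecule, a beta-lactone with a four-membered ring. Going round that ring: C5, C6, C8, O7, then back to C5. Two bonds form: C6-C5 and C8-O7. The double bonds are gone: C5-O7 drops to a single bond, and C6-C8 drops to a single bond. The one change from member to member is the halogen: bromine in the bromo member, fluorine in the fluoro member. On the left it sits on the ketene's terminal carbon, directly on C6, an atom whose bonds change. On the right it sits on that same atom, now a ring carbon between C5 and C8 that also bears one hydrogen.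

Reactants and products keep the structures optimised at B3LYP-D3(BJ)/def2-SVP, where their harmonic frequencies are computed as well; only the kind of energy changes; level and medium stay B3LYP-D3(BJ)/def2-SVP and the gas phase; either member's reaction energy is a difference between the separate, relaxed molecules of the two sides: right-hand side less left-hand side; reaction energies are ranked with their signs, the more negative being the lower, and not ranked at 1.0 kcal/mol or less apart; the conditions behind a free energy are an ideal gas at 1 atm for each molecule, and 298.15 K; both reactions join two molecules into one; the entropy lost with the free motion of two molecules enters only the free energy, with a plus sign.

The bromo member's reaction energy in electronic energy amounts to -37.1 kcal/mol, the fluoro member's to -46.0 kcal/mol; the two differ by 8.9 kcal/mol, with the fluoro member the lower.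

The reaction energies in free energy are -18.9 kcal/mol (the bromo member) and -27.0 kcal/mol (the fluoro member); the fluoro member's reaction energy is the lower of the two, by 8.1 kcal/mol.

The difference, the fluoro member's reaction energy less the bromo member's, is what a formal exchange would cost or give: the fluoro member's reaction forwards together with the bromo member's backwards.

As the kind of energy changes, the bromo member's reaction energy shifts by +18.2 kcal/mol, the fluoro member's by +19.0 kcal/mol; the difference between the two changes by 0.8 kcal/mol, from -8.9 kcal/mol to -8.1 kcal/mol.

From 357 reactions of this class 461 pairs were formed and counted: 0.3 kcal/mol is the median size of a difference's change, 18.1 kcal/mol that of a reaction energy's shift; in eight pairs out of ten the change is 0.7 kcal/mol or less; ranking is possible in electronic energy for 393 pairs: in free energy the ranking comes out the same in 378, opposite in none, too close to call in 15; that count includes this pair.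

Given a further pair from this class, the difference in electronic energy serves as the estimate in free energy, to within 0.7 kcal/mol eight times out of ten; the ranking is kept in 378 of 393 ranked pairs; one reaction energy alone shifts by 18.1 kcal/mol in the median, at least double the 0.3 kcal/mol of a difference; whether the harmonic treatment is right in itself, these counts do not say.

The rule, applied to this pair, misses by 0.8 kcal/mol, outside the 0.7 kcal/mol allowed; the ranking is the same both times: the fluoro member lies lower in electronic energy and in free energy.

How often such an estimate holds was counted on some computed cases of the class; for further cases it may hold less often.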